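Three bonds form or break in `C1C[C:6](=[O+:3][O-:4])C1.CC1([SH:5])CC1>>CC1([S:5][C:6]2([O:3][OH:4])CCC2)CC1`: C6-S5 forms, O4-H5 forms, S5-H5 breaks. What does that ask of the atoms? You can read it off the drawing: S5 attaches to C6 of the four-membered ring, H5 moves from S5 to the end oxygen O4, and C6-O3 drops to a single bond.

Now make one change, and one only. Take the thiol `CC1([SH:5])CC1`: a methyl group stands on its three-membered ring, on the same carbon that bears S5. Put a cyano group on that methyl carbon and you have `N#CCC1([SH:5])CC1`. Where does the change sit, relative to the reacting atoms? The varied group hangs on the ring carbon bonded to S5, next to a reacting atom, and the other molecule stays as it was. Call the two cases the methyl member and the cyanomethyl member.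

What does this one change do to the barrier? And what does it do to each bond at the transition state? Keep both questions open and go to the energies. You need the ground rules for any number here: unless something else is named, barriers are counted from the separated molecules and given in electronic energy, in the gas phase, at ωB97M-V/def2-TZVP//B3LYP-D3(BJ)/def2-SVP. In the calculation, going from the methyl member to the cyanomethyl member lowers the barrier in electronic energy above the separated molecules at ωB97M-V/def2-TZVP//B3LYP-D3(BJ)/def2-SVP in the gas phase by 1.2 kcal/mol, from -5.4 kcal/mol to -6.6 kcal/mol.

Now look at the transition states themselves. The bond orders are of Wiberg's kind, in the IAO basis, at B3LYP-D3(BJ)/def2-SVP. The methyl member has C6-S5 at 2.69 Å and O4-H5 at 1.57 Å and S5-H5 at 1.45 Å at the transition state of the methyl member. Set beside it, the cyanomethyl member has C6-S5 at 2.71 Å and O4-H5 at 1.51 Å and S5-H5 at 1.47 Å at the transition state of the cyanomethyl member.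

Which bonds do you ask about? The varied group stands beside S5. The bonds to look at are the two at S5, C6-S5 and S5-H5. What do you find there? The two members are about the same in the C6-S5 distance, the S5-H5 distance and the mean share of their change in bond order that the three forming and breaking bonds have made, all at the transition state.

Then take the remaining bond, O4-H5, at the other end of the path of the hydrogen. What do you find at that end? O4-H5 at the transition state of the cyanomethyl member, 1.51 Å, is shorter than that bond at the transition state of the methyl member, 1.57 Å.

Now H5 itself, caught between S5 and O4: how do its two bonds stand within each member? At the transition state of the methyl member, O4-H5 and S5-H5 are about equally far along, and O4-H5 and S5-H5 are about equally far along at the transition state of the cyanomethyl member. How evenly do the bonds change overall? The synchronicity at the transition state of the methyl member, 0.92, is smaller than that at the transition state of the cyanomethyl member, 0.98. And where on the path does the saddle point sit? The transition state is early in both members.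

Where does the step end? The reaction energy in electronic energy between the separate, relaxed molecules of the two sides at ωB97M-V/def2-TZVP//B3LYP-D3(BJ)/def2-SVP in the gas phase for the methyl member, -50.0 kcal/mol, is lower than that for the cyanomethyl member, -48.8 kcal/mol.

Does the barrier go along with the O4-H5 distance at the transition state here?

In this pair the lower barrier in electronic energy above the separated molecules at ωB97M-V/def2-TZVP//B3LYP-D3(BJ)/def2-SVP in the gas phase goes with the shorter O4-H5 distance at the transition state.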